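`F/[CH:3]=[CH:4]/[CH2:2][B:9](Cl)Cl>>F[C@H:3]([CH:4]=[CH2:2])[B:9](Cl)Cl`

`C[Si](C)(C)/[CH:3]=[CH:4]/[CH2:2][B:9](Cl)Cl>>C[Si](C)(C)[C@H:3]([CH:4]=[CH2:2])[B:9](Cl)Cl`

Each of the two reactions drawn here, read from left to right, is a 1,3-borotropic shift of an allylboron compound.

In the fluoro member and the trimethylsilyl member alike, the skeleton is the same three-carbon chain of C2, C4 and C3, and the boron atom B9 carries two chlorines that stay on it throughout. Each starting molecule is an allyl dichloroborane: B9 sits on the methylene carbon C2, and C4 and C3 are joined by a double bond. In both reactions B9-C3 forms and B9-C2 breaks. In the same step C2-C4 rises to a double bond and C4-C3 drops to a single bond. The one group that is changed sits on C3: a fluorine atom in the fluoro member, and a trimethylsilyl group, bound through silicon, in the trimethylsilyl member. C3 also carries one hydrogen. The changed group therefore stands directly on an atom that gains a bond to boron, and two bonds along the chain from C2, the carbon that loses boron. Each product has C3 as a stereocentre bearing hydrogen, the changed group, the dichloroboryl group and a vinyl group, whose end is the methylene C2, now free of boron.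

The level B3LYP-D3(BJ)/def2-SVP and the gas phase hold for every barrier here; two barriers that lie 1.0 kcal/mol or less apart count as too close to call; no structure is optimised anew for the other kind of energy: geometries and harmonic frequencies are those of B3LYP-D3(BJ)/def2-SVP; for either member a barrier is the height above the reactant at its lowest located minimum; the free energies are for 298.15 K, each molecule taken as an ideal gas at 1 atm. The fluoro member comes to a barrier of 29.5 kcal/mol in electronic energy, the trimethylsilyl member to one of 21.2 kcal/mol; the trimethylsilyl member's is the lower by 8.3 kcal/mol. In free energy the barrier is 31.0 kcal/mol for the fluoro member and 23.8 kcal/mol for the trimethylsilyl member; the trimethylsilyl member's is the lower by 7.2 kcal/mol. The change from electronic energy to free energy moves the fluoro member's barrier by +1.5 kcal/mol and the trimethylsilyl member's by +2.6 kcal/mol; the gap between the two, counted as the trimethylsilyl member's barrier less the fluoro member's, changes from -8.3 kcal/mol to -7.2 kcal/mol, by 1.1 kcal/mol. For the 90 pairs counted in this class, which 91 reactions make up, the same change of the kind of energy moves a barrier by 2.5 kcal/mol in the median and a pair's gap by 0.6 kcal/mol, sizes without sign; eight of ten gaps move by 1.0 kcal/mol or less; among the 56 pairs with a called gap in electronic energy the order is the same in free energy for 52, the other way round for none and too close to call for 4; this pair is one of those counted. As for a further pair of this class, the gap in electronic energy stands for the gap in free energy, give or take 1.0 kcal/mol in eight cases of ten; a barrier by itself moves by 2.5 kcal/mol in the median, at least twice as far as a gap (0.6 kcal/mol); how true the harmonic treatment is lies outside these numbers. For this pair the gap's move is 1.1 kcal/mol: beyond the 1.0 kcal/mol of eight in ten; and the order stands: the lower barrier is the trimethylsilyl member's in electronic energy and in free energy.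

How often such an estimate holds was counted on some computed cases of the class; for further cases it may hold less often.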